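Question: which bonds of this step are lost, which change their drawn order, and where does the step stand in its class? Next to the reacting atoms in `CO[C:6]1=[C:3](Cl)[C:1](=[O:7])[C:4](=[O:9])[O:2]1>>CO[C:6]([C:3](Cl)=[C:1]=[O:7])=[O:2].[C-:4]#[O+:9]` stand a methoxy group on C6, a chlorine on C3, and two oxo oxygens: O7 on C1 and O9 on C4. As drawn, from left to right, this step is a loss of carbon monoxide from a furan-2,3-dione to an alpha-oxoketene. The reactant is a five-membered ring of O2, C4, C1, C3 and C6, with C3 and C6 joined by a double bond and with O2 as the ring oxygen. On the product side stand two molecules. One is an open chain in which C6 carries the methoxy group and O2 as an ester group, and C3, bearing the chlorine, is linked through C1 to O7 in the ketene unit. The other is carbon monoxide, made of C4 and O9, with a formal negative charge on C4 and a formal positive charge on O9. Two bonds break: O2-C4 and C4-C1, the two bonds that hold C4 in the ring. No new bond joins atoms that were apart in the reactant. O2-C6 rises to a double bond. C3-C6 drops to a single bond. C1-C3 rises to a double bond. C4-O9, drawn double in the ring, is drawn triple in carbon monoxide. One set of geometries, optimised at B3LYP-D3(BJ)/def2-SVP, serves both levels; a reaction energy is the difference between the separate, relaxed molecules of the two sides; the energies are electronic, in the gas phase. The reaction energy of this step is 12.9 kcal/mol at B3LYP-D3(BJ)/def2-SVP, 7.2 kcal/mol at B3LYP-D3(BJ)/def2-TZVP: the reaction energy shifts by -5.7 kcal/mol. Within the class, over 350 counted steps, shifts run from -7.7 kcal/mol to -6.1 kcal/mol in eight cases of ten, with a median of -6.6 kcal/mol; this step, one of those counted, lies over that span. With a further step of this class in hand, the reaction energy at B3LYP-D3(BJ)/def2-TZVP is estimated as the one at B3LYP-D3(BJ)/def2-SVP less 6.6 kcal/mol, allowing 1.1 kcal/mol, as far as that span reaches from the median; the margin tells how well the one level can stand in for the other in this class, not how accurate either is. Worked on this step, 12.9 kcal/mol less 6.6 kcal/mol makes 6.3 kcal/mol, where B3LYP-D3(BJ)/def2-TZVP gives 7.2 kcal/mol; 0.9 kcal/mol apart, inside the margin; a step beyond the span's end nearer the median can still lie inside the margin, which is the span's longer side.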